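Start with what sits on the reacting carbons in `[CH2:2]=[CH:4][CH:1]=[CH2:3].CC(=O)/[CH:6]=[CH:5]/C(F)(F)F>>CC(=O)[C@H:6]1[CH2:2][CH:4]=[CH:1][CH2:3][C@@H:5]1C(F)(F)F`. The step drawn here, read from left to right, is a Diels-Alder reaction. The diene `[CH2:2]=[CH:4][CH:1]=[CH2:3]` is plain butadiene, a chain of four carbons in the order C2, C4, C1, C3, with double bonds C2-C4 and C1-C3 joined by the single bond C4-C1. It carries no substituent: C2 and C3 are methylene ends, and C4 and C1 each bear one hydrogen. The other molecule, `CC(=O)/[CH:6]=[CH:5]/C(F)(F)F`, has one carbon-carbon double bond, C6-C5, with a group on each of its carbons. C6 bears an acetyl group, which puts a ketone carbonyl right next to that reacting carbon. C5 bears a trifluoromethyl group. Each of these two carbons also bears one hydrogen, and the two groups stand trans across C6-C5 as drawn.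

Two bonds form in this step, C2-C6 and C3-C5: the methylene end C2 joins the acetyl-bearing C6, and the methylene end C3 joins the trifluoromethyl-bearing C5. C2-C4 and C1-C3 each drop to a single bond, C6-C5 drops to a single bond, and C4-C1 rises to a double bond. At the saddle point the reacting atoms form a ring of six atoms; the approach is endo and the diene is s-cis. What is new in the product `CC(=O)[C@H:6]1[CH2:2][CH:4]=[CH:1][CH2:3][C@@H:5]1C(F)(F)F` is a ring of six carbons, closed by those two bonds, with the acetyl group on C6 and the trifluoromethyl group on C5, both carbons now stereocentres as drawn.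

Both barriers are electronic energies in the gas phase, counted from the separated molecules, on geometries from B3LYP-D3(BJ)/def2-SVP. The barrier of this step: 6.4 kcal/mol at B3LYP-D3(BJ)/def2-SVP; 11.2 kcal/mol at B3LYP-D3(BJ)/def2-TZVP; the move, +4.8 kcal/mol. The class's own record, 3,831 steps computed alike: a median move of +4.1 kcal/mol, eight of ten from +3.3 kcal/mol to +5.1 kcal/mol: this step lies inside that span. What to allow for on a next step of this class computed alike: 1.0 kcal/mol around the barrier at B3LYP-D3(BJ)/def2-SVP with the class's median added, as in eight of ten or more of these steps. This step's own sum, 10.5 kcal/mol, misses its barrier at B3LYP-D3(BJ)/def2-TZVP by 0.7 kcal/mol: within the allowance.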